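The case under discussion is drawn as `CS(=O)(=O)[N:5]=[N+:3]=[N-:1].Brc1ccc([C:7]#[CH:8])cc1>>CS(=O)(=O)[n:5]1[n:3][n:1][c:7](-c2ccc(Br)cc2)[cH:8]1`. On the left, a methylsulfonyl group sits on N5 of the azide, joined through its sulfur atom, and the three nitrogens are linked in the sequence N5, N3, N1. N3 carries the formal positive charge and N1, at the free end, the formal negative one. The alkyne has a hydrogen on C8 and a phenyl ring on C7, and that ring bears a bromine para to C7.

The step drawn here, read from left to right, is a 1,3-dipolar cycloaddition of an azide to an alkyne.

N5-C8 forms between the nitrogen bearing the sulfonyl group and the carbon bearing the hydrogen. N1-C7 forms between the terminal nitrogen and the carbon bearing the aryl ring. With these two new bonds the three nitrogens and the two alkyne carbons make up a five-membered ring, a triazole, in which C8 stands between N5 and C7. C8-C7, a triple bond in the alkyne as drawn, is a ring bond of the triazole, and N3-N1, a double bond in the azide as drawn, is one too. The product is drawn with no formal charge on N3 or N1. The drawing fixes which atoms end up bonded; it carries no information on the timing of these two bond formations.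

Nothing was optimised in a solvent model: the gas-phase geometries are kept, and the energy in such a model is computed on them as they are; the zero of every barrier is the separated molecules; barriers are told in electronic energy, at B3LYP-D3(BJ)/def2-SVP. This step has a barrier of 14.9 kcal/mol in the gas phase and one of 17.5 kcal/mol in a conductor-like polarizable continuum model of acetonitrile; that makes a shift of +2.6 kcal/mol. Looking at all 486 counted steps of this class, the median shift of the barrier is +2.0 kcal/mol; eight of ten lie between +1.0 kcal/mol and +3.1 kcal/mol; this step belongs to those counted and lies within that span. Turning to a further step of this class, to get the barrier in the conductor-like model of acetonitrile, add 2.0 kcal/mol to the one in the gas phase, plus or minus 1.1 kcal/mol, the farthest that the span runs from its median; that margin is on the change of medium alone; with 1.1 kcal/mol of margin on 2.0 kcal/mol, eight cases of ten share the sign of the shift, while its size runs from +1.0 kcal/mol to +3.1 kcal/mol. Taking this step as the case, 14.9 kcal/mol plus 2.0 kcal/mol is 16.9 kcal/mol; the calculation in the conductor-like model of acetonitrile gives 17.5 kcal/mol, a distance of 0.6 kcal/mol, inside the margin; had nothing been added, 2.6 kcal/mol would lie between the two.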